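`[H]/N=[C:3](\C)[C:4](C)(OO)[OH:5]`

The ring of atoms in which the bonds change holds four atoms at the saddle point, C3, C4, O5 and H5, and it belongs to this reaction: `[H]/N=[C:3](\C)[C:4](C)(OO)[OH:5]>>[H]/N=[CH:3]\C.C[C:4](OO)=[O:5]`. What changes in this step is this: a carbon-hydrogen bond forms, a carbon-carbon bond breaks, a hydrogen-oxygen bond breaks and a carbon-oxygen single bond becomes a double bond; the class of this step holds steps that start from one molecule, taken from two public data sets and computed anew, that share one pattern of such changes with it. The class takes in which changing bonds share an atom and leaves out all else in a structure; in size the members go up to 10 non-hydrogen atoms.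

What is the reactant? It is one open-chain molecule, `[H]/N=[C:3](\C)[C:4](C)([OH:5])OO`, built on two bonded carbons, C3 and C4. C3 is an imine carbon: it bears a methyl group and a double bond to a nitrogen, and that nitrogen carries one hydrogen. C4 bears a methyl group, a hydroperoxy group and the hydroxyl oxygen O5, and O5 carries H5. No atom in the drawing has a formal charge.

Which bonds change? The C3-H5 bond forms and the O5-H5 bond breaks. In the same step the C4-C3 bond breaks, and C4-O5 rises to a double bond. The peroxide oxygens stand outside the ring of reacting atoms and have no bond on the list of changes.

What is new in the products? The one molecule becomes two. The first is the imine `[H]/N=[CH:3]\C`, whose C3 now bears the former H5. The second is the peroxy acid `C[C:4](=[O:5])OO`, whose C4 now bears O5 as a carbonyl oxygen.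

In this class one molecule passes through the saddle point; level, geometries and harmonic frequencies: B3LYP-D3(BJ)/def2-SVP; an ideal gas, 298.15 K, 1 atm; barriers count from the minimum at the reactant end of the path. The Gibbs free energy of activation is the electronic barrier plus the changes in zero-point energy and thermal enthalpy, plus the entropy term, which is minus the temperature times the change in entropy. -6.2 kcal/mol: that is the correction of this step, whose barrier is 80.7 kcal/mol in electronic energy and 74.5 kcal/mol in free energy. By itself the entropy term is -0.9 kcal/mol: on one molecule's way to the saddle point, translation and nearly all rotation stay as they were. Over 191 counted steps of the class: a median correction of -5.2 kcal/mol, -6.4 kcal/mol to -3.9 kcal/mol for four in five; this step's correction lies inside that range. To estimate a further step of this class, take 5.2 kcal/mol off its electronic barrier and expect to be within 1.3 kcal/mol, as for at least four in five counted steps. Tried on this step: 80.7 kcal/mol with 5.2 kcal/mol taken off comes to 75.5 kcal/mol; the calculation gives 74.5 kcal/mol: 1.0 kcal/mol off, inside the margin.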